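The forecaster could see the structures, the bonds that change, the level, the medium and the question; it could see no number of the calculation. What has to be known first is the drawn step, and that is `[CH:5]#[N+:8][S-:2].CC(C)C(=O)[CH:1]=[CH2:6]>>CC(C)C(=O)[C@@H:1]1[S:2][N:8]=[CH:5][CH2:6]1`.

The step drawn here, read from left to right, is a 1,3-dipolar cycloaddition of a nitrile sulfide to an alkene.

Partner A is `[CH:5]#[N+:8][S-:2]`, which bears S2, C5 and N8, and partner B is `[CH2:6]=[CH:1]C(=O)C(C)C`, which bears C1 and C6.

Anyone can read a few things off this drawing. In partner A, N8 stands between C5 and S2, so C5 and S2 are the two ends of the chain. In partner B, C1 carries the carbonyl group and C6 is the methylene end of the double bond. C5-C6 forms and S2-C1 forms, and the product holds a five-membered ring.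

From here on, the structures alone can supply only expectations. The forecaster reasoned that the ketone group would draw electron density out of the alkene and make C6 the electrophilic end. It mistook C5 for the end with the larger coefficient in the filled frontier orbital of the dipole, which in a nitrile sulfide is the sulfur, and reasoned that C5 should bond to C6. The forecaster expected the sulfur to close onto C1, where the acyl group should stabilize the developing charge. It reasoned, from its mistaken premise about C5, that a better orbital match at C5-C6 should leave that distance clearly shorter than S2-C1 at the transition state. The forecaster reasoned that a weakly stabilized dipole and a narrowed frontier orbital gap should set the height of the barrier. The forecaster concluded that a strongly exothermic step with long forming bonds should have an early transition state.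

A sceptic would test each of these in turn, and the first thing to ask is what the path looks like at all. How many stages does it have?

The path has a single stage.

How far apart, then, are C5 and C6 at the saddle point? The optimised structure has a C5-C6 distance of 2.25 Å at the transition state, against a C5-C6 distance of 1.51 Å at the product end of the path. The blind forecast of 2.20 Å for C5-C6 at the transition state came out 0.05 Å too short, which counts as a hit.

The other new contact needs the same question. Here the calculation has an S2-C1 distance of 2.92 Å, against an S2-C1 distance of 1.88 Å at the product end of the path. The blind forecast of 2.62 Å for S2-C1 at the transition state came out 0.30 Å too short.

A distance does not tell how much bond stands between two atoms, and that has to be asked separately. Bond orders are Wiberg bond orders in the IAO basis and charges are IAO charges, at B3LYP-D3(BJ)/def2-SVP. The two new contacts show C5-C6 with a bond order of 0.27 at the transition state and S2-C1 with a bond order of 0.17. The bonds of the two partners that carry the multiple bonding show C5-N8 with a bond order of 2.26 and C6-C1 with a bond order of 1.65. What share of the whole change does that make? C5-C6 has made 26% of its change in bond order, and S2-C1 has made 18% of its change in bond order. On average the two forming bonds stand at 22% of their change in bond order. As for the look of the saddle point, the blind forecast that the transition state would be early holds: the saddle point is early.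

Has charge moved between the two molecules by this point? Partner A has given up 0.06 e of charge at the transition state, and partner B has taken up 0.06 e of charge at the transition state.

That leaves the energies, and they need a stated footing. What follows is electronic energy at ωB97M-V/def2-TZVP on geometries from B3LYP-D3(BJ)/def2-SVP in the gas phase wherever nothing else is named, with each barrier counted from the separated molecules. How much does the whole step release? The calculation assigns it a -54.6 kcal/mol reaction energy in electronic energy between the separate, relaxed molecules of the two sides at ωB97M-V/def2-TZVP//B3LYP-D3(BJ)/def2-SVP in the gas phase.

What does it cost to bring each molecule into its saddle-point shape? The electronic distortion energy of partner A at B3LYP-D3(BJ)/def2-SVP in the gas phase, 9.5 kcal/mol, is larger than that of partner B, 2.8 kcal/mol. What do the two distorted partners then offer each other? Between them stands an electronic interaction energy of -14.0 kcal/mol between the two distorted partners at the transition state at B3LYP-D3(BJ)/def2-SVP in the gas phase.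

Now the height of the barrier itself, the number the whole inquiry has been heading for. The barrier in electronic energy above the separated molecules in the gas phase, always with the saddle point and the minima on both sides as optimised at B3LYP-D3(BJ)/def2-SVP, comes to 6.2 kcal/mol at B3LYP/6-31G(d), 4.8 kcal/mol at ωB97X-D/def2-TZVP and 3.4 kcal/mol at ωB97M-V/def2-TZVP. The blind forecast of 9.5 kcal/mol for the barrier in electronic energy above the separated molecules at ωB97M-V/def2-TZVP//B3LYP-D3(BJ)/def2-SVP in the gas phase came out 6.1 kcal/mol too high.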